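How high is the barrier of the step `FC(F)(F)/[C:8](=[CH:3]/[C:7](c1ccccc1)=[CH2:2])[CH3:4]>>FC(F)(F)[C:8](/[CH:3]=[C:7](/c1ccccc1)[CH3:2])=[CH2:4]`, and what does its transition state look like?

The forecaster pictured the five carbons C4, C8, C3, C7 and C2 as one chain along which H4 would travel in a closed loop. As drawn, C8 carries the trifluoromethyl group and the methyl carbon C4, C7 carries the phenyl group and the methylene end C2, and C3 links C8 to C7. The H4-C4 bond breaks and the H4-C2 bond forms; C4-C8 rises to a double bond, C3-C7 rises to a double bond, C8-C3 drops to a single bond and C7-C2 drops to a single bond.

As drawn, from left to right, this step is a [1,5]-sigmatropic hydrogen shift.

The forecaster assumed that the chain would have to adopt an s-cis-like shape with the methyl group over C2. The trifluoromethyl group on C8 should do little for a neutral hydrogen transfer. It thought that the phenyl group on C7 would stay conjugated with the diene on both sides of the step and would change the energy balance very little. The forecaster reasoned that the step should be close to thermoneutral, an exchange of which end carries the methylene group and which the methyl group. For a step so balanced, the transition state was expected to be central, with H4 about equally shared between C4 and C2. Each of the two partial bonds to H4 was expected to be stretched by roughly the same amount. The forecaster reasoned that an open-chain diene would have to pay a cost to reach the folded arrangement of the transfer. Phenyl conjugation in the delocalized transition state should ease that cost somewhat. The forecaster inferred its barrier from that cost.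

The calculation takes up the same questions in turn, energies to begin with. What follows is electronic energy at ωB97M-V/def2-TZVP on geometries from B3LYP-D3(BJ)/def2-SVP in the gas phase wherever nothing else is named, with each barrier counted from the reactant at its lowest located minimum. Between the two sides of the step the calculation gives a 1.5 kcal/mol reaction energy in electronic energy between the separate, relaxed molecules of the two sides at ωB97M-V/def2-TZVP//B3LYP-D3(BJ)/def2-SVP in the gas phase. The path has a single stage, and its saddle point has a single imaginary frequency of 1626i cm-1. The climb to that saddle point comes out as a barrier of 37.9 kcal/mol in electronic energy above the reactant at its lowest located minimum at ωB97M-V/def2-TZVP//B3LYP-D3(BJ)/def2-SVP in the gas phase. The blind forecast of 35.0 kcal/mol for the barrier in electronic energy above the reactant at its lowest located minimum at ωB97M-V/def2-TZVP//B3LYP-D3(BJ)/def2-SVP in the gas phase lies 2.9 kcal/mol under the calculated value.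

Next come the two bonds that the hydrogen exchanges. The bond that breaks has an H4-C4 distance of 1.10 Å at the reactant end of the path and an H4-C4 distance of 1.43 Å at the transition state. The forecast of 1.40 Å for H4-C4 is 0.03 Å shorter than the calculated value and counts as a hit. The bond that forms has an H4-C2 distance of 1.10 Å at the product end of the path and an H4-C2 distance of 1.41 Å at the transition state. The forecast of 1.42 Å for H4-C2 is 0.01 Å longer than the calculated value and counts as a hit.

Then come bond order and charge. By bond order is meant the Wiberg bond order in the IAO basis, by charge the IAO charge, at B3LYP-D3(BJ)/def2-SVP. The saddle point binds the hydrogen with an H4-C2 bond order of 0.47 at the transition state and an H4-C4 bond order of 0.46. Along the carbon chain it has a C4-C8 bond order of 1.34 and a C3-C7 bond order of 1.38. The other two links of the chain have a C8-C3 bond order of 1.45 and a C7-C2 bond order of 1.34. The moving hydrogen carries 0.15 e on H4 at the reactant end of the path and 0.15 e on H4 at the transition state. The carbon it leaves carries -0.40 e on C4 at the reactant end of the path and -0.34 e on C4 at the transition state. The carbon it reaches carries -0.29 e on C2 at the reactant end of the path and -0.34 e on C2 at the transition state.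

How far have the two bonds to H4 come at the saddle point? H4-C2 has made 49% of its change in bond order, and H4-C4 has made 53% of its change in bond order. Of the stretching of the two forming and breaking bonds in the imaginary mode, H4-C2 makes up 51%. On average the two forming and breaking bonds stand at 51% of their change in bond order at the transition state. The blind forecast that the transition state would be central holds: the saddle point is central.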